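What sits where in `C[N+:7]([B-:8](Cl)(Cl)[CH2:6][CH:5]=[CH2:2])=[CH2:3]>>C[N:7]([B:8](Cl)Cl)[CH2:3][CH2:2][CH:5]=[CH2:6]`: on the left, B8 carries two chlorine atoms and C6, and it is bonded to N7, with a formal minus charge on B8 and a formal plus charge on N7. C6 is a methylene group that leads through C5 to the terminal C2, and C2-C5 is drawn double. N7 carries a methyl group and is drawn double to C3, a methylene end. On the left nothing links C2 to C3. On the right they are bonded, and C6 has left B8 and ends the chain as a terminal methylene.

Reading across: C2-C3 forms and C6-B8 breaks. C2-C5 drops to a single bond, C5-C6 rises to a double bond, and N7-C3 drops to a single bond. The formal charges on B8 and N7 are gone on the right.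

The step drawn here, read from left to right, is a transfer of the allyl group from boron to the imine carbon within the adduct of an allylborane with an imine, over a ring of six, giving an aminoborane.

A note on terms: by bond order is meant the Wiberg bond order in the IAO basis, by charge the IAO charge, at B3LYP-D3(BJ)/def2-SVP.

Open questions: do C2-C3 and C6-B8 keep pace, or does one run ahead? Is there an intermediate between the two ends? Where between reactant and product is the saddle point?

Geometry next. The six reacting atoms make a chair at the saddle point. The optimised structure has C2-C3 at 2.02 Å and C6-B8 at 1.79 Å at the transition state. The ends of the path give the scale: C2-C3 at 1.54 Å at the product end of the path and C6-B8 at 1.64 Å at the reactant end of the path.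

How far has each bond come? The saddle point has a C2-C3 bond order of 0.48 at the transition state and a C6-B8 bond order of 0.65. C2-C3 has made 47% of its change in bond order, and C6-B8 has made 27% of its change in bond order. As for the sequence, along the path C6-B8 lags behind C2-C3. On average the two forming and breaking bonds stand at 37% of their change in bond order at the transition state. The saddle point is early. And the intermediate? The path runs in one stage.

What about the nitrogen side of the ring? The saddle point has an N7-C3 bond order of 1.37 at the transition state and a B8-N7 bond order of 0.93.

Does charge shift on the two carbons of the new bond? The reactant has -0.33 e on C2 at the reactant end of the path and -0.05 e on C3. The saddle point has -0.30 e on C2 at the transition state and -0.09 e on C3.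

Now the height. Unless something else is named, barriers are counted from the minimum at the reactant end of the path and given in electronic energy, in the gas phase, at ωB97M-V/def2-TZVP//B3LYP-D3(BJ)/def2-SVP. The calculation gives a barrier that comes to 9.2 kcal/mol above the minimum at the reactant end of the path, in electronic energy at ωB97M-V/def2-TZVP//B3LYP-D3(BJ)/def2-SVP in the gas phase.

What does a polar continuum do to the climb? The barrier, counted from the reactant at its lowest located minimum, rises by 1.5 kcal/mol on the way from the gas phase into the SMD (solvation model based on density) continuum model of acetonitrile, at B3LYP-D3(BJ)/def2-SVP, in electronic energy. And the toluene continuum? The barrier, counted from the reactant at its lowest located minimum, moves by 0.6 kcal/mol on the way from the gas phase into the SMD (solvation model based on density) continuum model of toluene, at B3LYP-D3(BJ)/def2-SVP, in electronic energy: the two values count as about the same.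

Where does the step end? The two minima are separated by a -20.3 kcal/mol reaction energy between the minima at the two ends of the path, in electronic energy at ωB97M-V/def2-TZVP//B3LYP-D3(BJ)/def2-SVP in the gas phase.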